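A: The forecaster saw drawings and a list of the bonds that change, plus the level and the medium. It saw no computed number.

B: What do the drawings themselves fix?

A: The cation is `Clc1ccc([C+]([CH:5]=[CH2:6])[CH:7]=[CH2:9])cc1`, with a para-chlorophenyl group and two vinyl groups on the cationic carbon. The product is `Clc1ccc(C2=[CH:7][CH2:9][CH2:6][CH+:5]2)cc1`. Its ring has five atoms.

B: And the bonds?

A: C6-C9 forms as the new bond. C6-C5 drops to a single bond, C7-C9 drops to a single bond, and the bond between the aryl-bearing carbon and C7 rises to a double bond. In the drawn product the positive charge stands on C5.

B: How would someone holding only those drawings reason toward a barrier?

A: The forecaster reasoned that the cation would close as an electrocyclization. It reasoned that the aryl group on the central carbon would spread the positive charge into its ring. That should stabilise the open cation and raise the barrier. The forecaster guessed a barrier from that stabilisation.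

B: What about the shape of the transition state?

A: The forecaster expected the forming bond to stand roughly in the middle of its contraction. The forecaster judged that the transition state would be central, resembling neither end very closely.

B: Then let us take the calculation, beginning with the forming bond. How long is it?

A: The computed path shows a C6-C9 distance of 1.53 Å at the product end of the path, set against a C6-C9 distance of 2.10 Å at the transition state. The forecast of 2.20 Å for C6-C9 was 0.10 Å too long, which counts as a hit.

B: Length is one measure. How far have the bonds come in electronic terms?

A: First a definition: by bond order is meant the Wiberg bond order in the IAO basis, by charge the IAO charge, at B3LYP-D3(BJ)/def2-SVP. The optimised structure carries a bond order of 0.44 for C6-C9 at the transition state, with a bond order of 1.44 for C6-C5 and a bond order of 1.44 for C7-C9. C6-C9 stands at 41% of its change in bond order. Along the path the bonds change in one stage. The blind forecast that the transition state would be central holds: this is a central transition state.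

B: What charges do the two closing carbons carry?

A: The calculation has C6 with a charge of -0.16 e at the reactant end of the path, beside C6 with a charge of -0.18 e at the transition state. For the other end of the new bond it has C9 with a charge of -0.17 e at the reactant end of the path, beside C9 with a charge of -0.18 e at the transition state.

B: Now the energies. What convention applies?

A: Unless something else is named, an energy here is an enthalpy at ωB97M-V/def2-TZVP on geometries from B3LYP-D3(BJ)/def2-SVP in the gas phase, and a barrier is counted from the reactant at its lowest located minimum. The step comes with a -13.0 kcal/mol reaction energy in enthalpy between the separate, relaxed molecules of the two sides at ωB97M-V/def2-TZVP//B3LYP-D3(BJ)/def2-SVP in the gas phase.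

B: And how high is the climb?

A: The calculation arrives at a barrier of 10.8 kcal/mol in enthalpy above the reactant at its lowest located minimum at ωB97M-V/def2-TZVP//B3LYP-D3(BJ)/def2-SVP in the gas phase. The blind forecast of 14.0 kcal/mol for the barrier in enthalpy above the reactant at its lowest located minimum at ωB97M-V/def2-TZVP//B3LYP-D3(BJ)/def2-SVP in the gas phase was 3.2 kcal/mol too high.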